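`OC[C:5](/[CH:8]=[CH:7]\[CH:3]=[CH2:9])=[CH2:1]>>OC[C:5]1=[CH:8][CH:7]=[CH:3][CH2:9][CH2:1]1`

`N#Cc1cccc([C:5](/[CH:8]=[CH:7]\[CH:3]=[CH2:9])=[CH2:1])c1>>N#Cc1cccc([C:5]2=[CH:8][CH:7]=[CH:3][CH2:9][CH2:1]2)c1`

Taken from left to right as drawn, the one reaction is a 6 pi electrocyclic ring closure and so is the other.

Same frame in both: an open chain of six carbons with three double bonds on the left-hand side, a six-membered ring with two double bonds on the right-hand side. The labelled atoms run C1, C5, C8, C7, C3, C9 along the chain, with C1 and C9 as its two methylene ends. For both members, C9-C1 forms, and this new bond joins the two ends into the ring. The drawn double bonds of the chain are gone: C5-C1 drops to a single bond, as do C7-C8 and C9-C3. C8-C5 rises to a double bond, and so does C3-C7.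

The one change between the members is the group on C5. The hydroxymethyl member has a hydroxymethyl group there, bonded through its methylene carbon, with the oxygen one atom off C5. The 3-cyanophenyl member has a 3-cyanophenyl group there, bonded through a ring carbon, with the cyano group further off on that phenyl ring. On the left-hand side C5 is an inner chain atom; on the right-hand side it is a ring atom. On each side the group sits directly on an atom whose bonds change, one atom from C1.

The same structures, those optimised in the gas phase, are used in both media; lower means more negative or less positive, and a lower member is named only where the two differ by more than 1.0 kcal/mol; for both members the reaction energy is taken between the reactant and the product, each at its lowest located minimum, right-hand side less left-hand side; neither the kind of energy nor the level changes: each number is an electronic reaction energy at B3LYP-D3(BJ)/def2-SVP.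

For the reaction energy in the gas phase the calculation returns -20.1 kcal/mol for the hydroxymethyl member and -21.8 kcal/mol for the 3-cyanophenyl member; the two differ by 1.7 kcal/mol, with the 3-cyanophenyl member the lower.

The hydroxymethyl member's reaction energy in a conductor-like polarizable continuum model of acetonitrile amounts to -19.8 kcal/mol, the 3-cyanophenyl member's to -21.6 kcal/mol; the 3-cyanophenyl member's reaction energy is the lower of the two, by 1.8 kcal/mol.

The difference, the 3-cyanophenyl member's reaction energy less the hydroxymethyl member's, is what a formal exchange would cost or give: the 3-cyanophenyl member's reaction forwards together with the hydroxymethyl member's backwards.

On going from the gas phase to the conductor-like model of acetonitrile the reaction energy of the hydroxymethyl member shifts by +0.3 kcal/mol, the one of the 3-cyanophenyl member by +0.2 kcal/mol; that takes the difference from -1.7 kcal/mol to -1.8 kcal/mol: a change of 0.1 kcal/mol.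

For 108 pairs from 88 reactions of the class, a pair's difference changes by a median of 0.2 kcal/mol, against 0.4 kcal/mol for a reaction energy alone, both as sizes; in eight pairs out of ten the change is 0.6 kcal/mol or less; for the 81 pairs that can be ranked in the gas phase, the ranking in the conductor-like model of acetonitrile is the same in 73, reversed in none and too close to call in 8; this pair is part of that count.

If a further pair from the class is to be judged, carry the difference in the gas phase over unchanged; eight times out of ten the difference in the conductor-like model of acetonitrile lies within 0.6 kcal/mol of that; the lower member stays the lower in 73 of 81 pairs that can be ranked; single reaction energies are shifted at least twice as much, 0.4 kcal/mol against 0.2 kcal/mol in the median; the counts compare one setting with the other and give no verdict on the continuum model.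

Held against that rule, this pair's difference changes by 0.1 kcal/mol, within the rule's 0.6 kcal/mol; the 3-cyanophenyl member stays the lower member, in the gas phase and in the conductor-like model of acetonitrile.

How often such an estimate holds was counted on some computed cases of the class; for further cases it may hold less often.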